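What did the forecaster make of the drawing at first sight? The forecaster reasoned that this is a shift of a carbon atom from one carbon to its neighbour. The forecaster pictured the product as a carbon centre with a lone pair, supported by the nitrogen next to it.

What do the structures themselves say? The reactant is `C/C(N)=[CH:1]\[C:7](=[C:6](N)N)[NH2:8]` and the product is `C/C(N)=[CH:1]\[C:6](N)(N)[C-:7]=[NH2+:8]`. In the reactant C1 is bonded to C7, and C7 is drawn with a double bond to C6, which bears two amino groups. In the product C1 is bonded to C6, and C7 carries a formal negative charge beside a positively charged N8. Between the two pictures C6-C1 forms and C7-C1 breaks. C1, C6 and C7 make up a ring of three atoms at the saddle point.

How high did the forecaster put the barrier? The forecaster argued that a carbon-carbon double bond would be given up for a carbene-like centre, and that the conjugation with the chain at C1 would be given up as well. It thought the amino groups would soften this cost, but it expected them to fall short of making the product competitive. The forecaster concluded that the barrier should be large and should lie somewhat above the energy of the product.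

Where did the forecaster put the transition state? The forecaster reasoned that a product lying so high should lend its look to the saddle point, so a late transition state was expected. It pictured C1 bridging the two carbons, and it expected C1 to sit closer to C6 than to C7. The new bond should then be near its final length, while the old one was expected to be clearly stretched.

What does the geometry of the saddle point look like? The calculation gives lengths of 1.73 Å for C6-C1 and 1.72 Å for C7-C1 at the transition state.

How are bond orders and charges defined here? For what comes next, the charges are IAO charges and the bond orders are of Wiberg's kind, in the IAO basis, at B3LYP-D3(BJ)/def2-SVP on the data set's geometries. The calculation gives a bond order of 0.61 for C6-C1 at the transition state and a bond order of 0.61 for C7-C1. The two other bonds of the list show a bond order of 1.19 for C7-N8 and a bond order of 1.14 for C6-C7.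

How far has each bond come? On the shares of change: C6-C1 stands at 63% of its change in bond order, and C7-C1 stands at 47% of its change in bond order. On the pair as a whole: the two forming and breaking bonds have made 55% of their change in bond order on average. The calculation also gives a synchronicity of 0.85 at the transition state.

Where does the charge sit in the three-membered ring? The calculation finds C6 with a charge of 0.26 e at the transition state, C7 with a charge of -0.24 e and C1 with a charge of -0.23 e.

On what footing do the energies stand? For the energies, the level is B3LYP-D3/TZVP in the gas phase and the energies are given in electronic energy, unless something else is named; a barrier is counted from the reactant as the data set optimised it on its own. The RGD1 data set reports no path followed from this saddle point at a DFT level; it assigned the saddle point to this reaction with a trained classifier; the energies, at B3LYP-D3/TZVP, are the set's own, and the bond orders and charges are ours, at B3LYP-D3(BJ)/def2-SVP on the set's geometries.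

How high is the climb? The calculation gives a barrier of 65.3 kcal/mol in electronic energy at B3LYP-D3/TZVP in the gas phase (above the reactant as the data set optimised it on its own). For the two sides it gives a reaction energy in electronic energy at B3LYP-D3/TZVP in the gas phase (between the molecules of the two sides, each as the data set optimised it on its own) that comes to 41.3 kcal/mol. The way back has a reverse barrier in electronic energy at B3LYP-D3/TZVP in the gas phase (above the product as the data set optimised it on its own) that comes to 24.0 kcal/mol.

What became of the forecast, item by item? On the barrier: the blind forecast of 48.0 kcal/mol for the barrier in electronic energy at B3LYP-D3/TZVP in the gas phase (above the reactant as the data set optimised it on its own) came out 17.3 kcal/mol too low. On the position of the transition state: the blind forecast that the transition state would be late does not hold: this is a central transition state. On the forming bond: the blind forecast of 1.80 Å for C6-C1 at the transition state came out 0.07 Å too long, which counts as a hit. On the breaking bond: the forecast of 2.05 Å for C7-C1 came out 0.33 Å too long.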